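`O=[N+]([O-])c1cccc([C@H:7]2[CH:9]=[CH:6][CH2:8][S@:1](=O)[O:2]2)c1`

What happens to the barrier for losing sulfur dioxide from this ring when the group on C7 is changed from 3-nitrophenyl to trifluoromethyl?

That is a good pair to study, so let us begin with the drawing. Here is the first ring with its reacting atoms labelled: `O=[N+]([O-])c1cccc([C@H:7]2[CH:9]=[CH:6][CH2:8][S@:1](=O)[O:2]2)c1`. It has six ring atoms, S1, O2, C7, C9, C6 and C8. C7 carries the 3-nitrophenyl group and is bonded to O2, while C8 is a methylene end bonded to S1. The second ring is `O=[S@:1]1[CH2:8][CH:6]=[CH:9][C@H:7](C(F)(F)F)[O:2]1`, where C7 carries the trifluoromethyl group instead. Everything else in the ring is drawn alike.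

Now the reaction as drawn: `O=[N+]([O-])c1cccc([C@H:7]2[CH:9]=[CH:6][CH2:8][S@:1](=O)[O:2]2)c1>>O=[N+]([O-])c1cccc(/[CH:7]=[CH:9]\[CH:6]=[CH2:8])c1.O=[S:1]=[O:2]`. C8-S1 breaks and C7-O2 breaks, S1 and O2 leave as sulfur dioxide, and the four carbons remain as a diene. C7-C9, C8-C6 and S1-O2 rise to double bonds, and C6-C9 drops to a single bond. The change therefore sits directly on an atom that loses a bond.

What could one say from the structures alone? The forecaster reasoned that C7 would turn trigonal and somewhat electron-poor as C7-O2 stretched. A 3-nitrophenyl ring should accept that centre into its pi system and start the conjugation of the diene. A trifluoromethyl group could not conjugate, and it would pull electron density from the same carbon. The forecaster concluded that the 3-nitrophenyl member would have the lower barrier, and it guessed the size of the gap as well.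

Energies are given in electronic energy at ωB97M-V/def2-TZVP//B3LYP-D3(BJ)/def2-SVP in the gas phase, unless something else is named, and a barrier is counted from the minimum at the reactant end of the path. Each member's transition state is the endo one; the exo paths are not compared here. Take the ranking of the pair. The blind forecast that the 3-nitrophenyl member would have the lower barrier holds: the barrier in electronic energy above the minimum at the reactant end of the path at ωB97M-V/def2-TZVP//B3LYP-D3(BJ)/def2-SVP in the gas phase for the trifluoromethyl member, 33.7 kcal/mol, is higher than that for the 3-nitrophenyl member, 26.4 kcal/mol. The blind forecast of 3.5 kcal/mol for the gap by which the 3-nitrophenyl member would lie below the other, both barriers taken in electronic energy above the minimum at the reactant end of the path at ωB97M-V/def2-TZVP//B3LYP-D3(BJ)/def2-SVP in the gas phase, came out 3.8 kcal/mol too small. Counted between the two members, the barrier in electronic energy above the minimum at the reactant end of the path at ωB97M-V/def2-TZVP//B3LYP-D3(BJ)/def2-SVP in the gas phase of the trifluoromethyl member lies 7.3 kcal/mol above that of the 3-nitrophenyl member.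

Now let us go through the two transition states one bond at a time. The group was changed on C7. The bond to ask about next is C7-O2. There the 3-nitrophenyl member shows C7-O2 at 2.00 Å at the transition state of the 3-nitrophenyl member, and the trifluoromethyl member shows C7-O2 at 1.97 Å at the transition state of the trifluoromethyl member. Then comes the other breaking bond, where C8-S1 at the transition state of the trifluoromethyl member, 2.36 Å, is longer than that bond at the transition state of the 3-nitrophenyl member, 2.23 Å.

A second measure comes next: the bond orders are of Wiberg's kind, in the IAO basis, at B3LYP-D3(BJ)/def2-SVP. The mean share of their change in bond order that the two breaking bonds have made at the transition state of the 3-nitrophenyl member, 56%, and that at the transition state of the trifluoromethyl member, 60%, are about the same. On how evenly the two bonds change, the synchronicity at the transition state of the trifluoromethyl member, 1.00, is larger than that at the transition state of the 3-nitrophenyl member, 0.91. Within the trifluoromethyl member, C7-O2 and C8-S1 are about equally far along at the transition state of the trifluoromethyl member. As for the place of each saddle point along the path, the transition state of the 3-nitrophenyl member is central, while the transition state of the trifluoromethyl member is late.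

Where does each step end? The reaction energy in electronic energy between the minima at the two ends of the path at ωB97M-V/def2-TZVP//B3LYP-D3(BJ)/def2-SVP in the gas phase for the 3-nitrophenyl member, 6.4 kcal/mol, is lower than that for the trifluoromethyl member, 9.2 kcal/mol.

Does the C8-S1 distance at the transition state go along with the barrier here?

In this pair the lower barrier in electronic energy above the minimum at the reactant end of the path at ωB97M-V/def2-TZVP//B3LYP-D3(BJ)/def2-SVP in the gas phase goes with the shorter C8-S1 distance at the transition state.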